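Problem. For the step `C1[C@@H]2N3[C@H]1[C@@H:1]3[C@@H:6]2[OH:7]>>C1[C@@H]([CH:6]=[O:7])N2[C@H]1[CH2:1]2`, how high is the barrier above the reactant, and which of C6-C1 and C1-H7 is further along at the transition state? The convention for the answer comes next.

The data set of Grambow, Pattanaik and Green gives the saddle point and the energies at ωB97X-D3/def2-TZVP: enthalpies in the gas phase, each side as the set optimised it. Ours, at B3LYP-D3(BJ)/def2-SVP on the set's geometries, are the bond orders (Wiberg, IAO basis), the IAO charges and any energy named at that level. The set checked that the motion of the imaginary mode fits the bonds that change, and it reports no path followed down from the saddle point.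

Solution. The drawn structures name the bonds. In the reactant the hydroxyl group on C6 carries H7, and C6 is bonded to C1, a carbon of the three-membered ring with nitrogen. In the product C6 is an aldehyde carbon and C1 is a methylene carbon that bears the former H7. So C6-C1 breaks, O7-H7 breaks, C1-H7 forms, and O7-C6 rises to a double bond. The reacting atoms H7, O7, C6 and C1 make up a ring of four atoms at the transition state.

The forecaster reasoned that a hydrogen shift in a four-membered ring would be costly because the bridging hydrogen should overlap poorly with oxygen and carbon. It reasoned that opening the cage should give some of that cost back, and that the nitrogen next to C1 should steady that carbon. The forecaster expected the carbon-carbon bond to be largely broken at the saddle point, with the hydrogen roughly between its two partners.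

How high is the barrier? The calculation gives a barrier above the reactant that comes to 72.4 kcal/mol. On this height: the blind forecast of 45.0 kcal/mol for the barrier was 27.4 kcal/mol too low. For the two sides the calculation gives a reaction energy of -8.5 kcal/mol. The way back has a reverse barrier above the product that comes to 80.9 kcal/mol.

How do the bonds stand at the saddle point? The calculated geometry has lengths of 1.41 Å for C1-H7 and 1.33 Å for O7-H7 and 1.83 Å for C6-C1 at the transition state. On the new bond to hydrogen: the forecast of 1.40 Å for C1-H7 was 0.01 Å too short, which counts as a hit. On the breaking carbon-carbon bond: the forecast of 2.15 Å for C6-C1 was 0.32 Å too long. In terms of bond order, C6-C1 has made 51% of its change in bond order, and C1-H7 has made 29% of its change in bond order. On these two bonds: at the transition state, C6-C1 is further along than C1-H7.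

Answer: a barrier of 72.4 kcal/mol above the reactant at ωB97X-D3/def2-TZVP; C6-C1 further along than C1-H7 at the transition state.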